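Faced with the reaction `O=c1o[cH:6][cH:2][cH:1][cH:4]1.N#CC[CH:9]=[CH2:3]>>N#CC[C@@H:9]1[C@@H:6]2OC(=O)[C@@H:4]([CH:1]=[CH:2]2)[CH2:3]1`, the forecaster pictured the ring of the left-hand molecule offering its four carbons C4, C1, C2 and C6 to the terminal alkene of the right-hand molecule. The step drawn here, read from left to right, is a Diels-Alder reaction of a 2-pyrone with an alkene. Partner A is `O=c1[cH:4][cH:1][cH:2][cH:6]o1`, which bears C1, C2, C4 and C6, and partner B is `[CH2:3]=[CH:9]CC#N`, which bears C3 and C9. Two bonds form, C4-C3 and C6-C9. In the drawn structures, C4 stands next to the ring carbonyl and C6 next to the ring oxygen. On the alkene, C3 is a methylene end and C9 bears the cyanomethyl group.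

The forecaster reasoned that the ring would have to give up some delocalization on the way to the transition state. That cost should put the barrier above that of a simple open-chain diene. The forecaster argued that a saturated carbon would keep the cyano group out of conjugation with the double bond. The cyanomethyl group was thought to act as an ordinary alkyl substituent with no real electronic activation. The forecaster judged that neither partner would be strongly polarized and that the orbital energies would be poorly matched. The forecaster inferred its figure for the barrier from these points.

For the lengths, the forecaster expected the unsubstituted C3 to approach closely, and it expected C9 to sit further out. The forecaster mistook C4 for the more electron-deficient end of the diene, which in this pyrone is C6, and so reasoned that C4 would pair with the more electron-rich C3. The forecaster concluded that C4-C3 would be the shorter forming bond and that C6-C9 would lag. As for the look of the saddle point, the forecaster assumed that the barrier and a reaction energy offset by the lost delocalization would leave the transition state central.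

Now to the calculation, where the level is ωB97M-V/def2-TZVP//B3LYP-D3(BJ)/def2-SVP in the gas phase, the energies are given in electronic energy and a barrier is counted from the separated molecules, unless something else is named. Partner A has the HOMO of partner A at -6.7 eV at B3LYP-D3(BJ)/def2-SVP and the LUMO of partner A at -1.9 eV at B3LYP-D3(BJ)/def2-SVP. Partner B has the HOMO of partner B at -7.9 eV at B3LYP-D3(BJ)/def2-SVP and the LUMO of partner B at -0.5 eV at B3LYP-D3(BJ)/def2-SVP. Across the pair lie a gap of 6.0 eV from the HOMO of partner B to the LUMO of partner A at B3LYP-D3(BJ)/def2-SVP and a gap of 6.2 eV from the HOMO of partner A to the LUMO of partner B at B3LYP-D3(BJ)/def2-SVP. The step as a whole carries a reaction energy of -31.5 kcal/mol at ωB97M-V/def2-TZVP//B3LYP-D3(BJ)/def2-SVP in the gas phase, in electronic energy, between the separate, relaxed molecules of the two sides.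

The climb comes out as a 20.8 kcal/mol barrier at ωB97M-V/def2-TZVP//B3LYP-D3(BJ)/def2-SVP in the gas phase, in electronic energy, above the separated molecules. The blind forecast of 25.0 kcal/mol for the barrier in electronic energy above the separated molecules at ωB97M-V/def2-TZVP//B3LYP-D3(BJ)/def2-SVP in the gas phase came out 4.2 kcal/mol too high.

Turning to the geometry of the saddle point, the optimised structure has C4-C3 at 2.21 Å at the transition state. The forecast of 2.15 Å for C4-C3 came out 0.06 Å too short, which counts as a hit. The second forming bond appears with C6-C9 at 2.20 Å. The forecast of 2.35 Å for C6-C9 came out 0.15 Å too long, which counts as a hit. The two new bonds finish with C4-C3 at 1.56 Å at the product end of the path and C6-C9 at 1.55 Å.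

How far have the bonds come at the saddle point? Here bond orders are Wiberg bond orders in the IAO basis and charges are IAO charges, at B3LYP-D3(BJ)/def2-SVP. The forming bonds show a bond order of 0.38 for C4-C3 at the transition state and a bond order of 0.39 for C6-C9. The ring carbons carry a bond order of 1.49 for C1-C2, a bond order of 1.35 for C4-C1 and a bond order of 1.35 for C2-C6, and the alkene has a bond order of 1.48 for C3-C9. Between the two molecules the calculation places a net charge of -0.01 e on partner A at the transition state and a net charge of 0.01 e on partner B at the transition state. Along the path C6-C9 and C4-C3 change together. On average the two forming bonds stand at 40% of their change in bond order at the transition state. The blind forecast that the transition state would be central does not hold: this is an early transition state.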